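`[CH2:5](C#Cc1c(cc(cc1)N1C(=O)O[C@H](C1)CO)F)[N:8]1[CH2:4][CH2:2][N:1]([C:3](=O)[CH3:6])[CH2:7][CH2:9]1`

The molecule strings together an oxazolidinone ring, a fluorinated benzene ring and a piperazine ring. The oxazolidinone carries a hydroxymethyl group and bonds through its ring nitrogen to the benzene ring. Opposite that bond, beside the fluorine, an alkyne rod leaves the benzene ring and ends at the methylene C5, which bonds to the piperazine nitrogen N8. The other piperazine nitrogen, N1, bears an acetyl group with carbonyl carbon C3 and methyl C6: `[CH2:5](C#Cc1c(cc(cc1)N1C(=O)O[C@H](C1)CO)F)[N:8]1[CH2:4][CH2:2][N:1]([C:3](=O)[CH3:6])[CH2:7][CH2:9]1`. Behind the energies and structures stands OrbMol v2, a neural network potential. The moving part is the ring C2-C4-N8-C9-C7-N1, with the acetyl group and the alkyne chain riding on its nitrogens. The motion is a piperazine ring leaving its chair.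

The forecaster took N8 as pyramidal with C5 equatorial, and N1 as almost flat, its lone pair delocalised into the acetyl carbonyl. That flat amide nitrogen was read as a ring corner already partly flattened, which would trim the angle strain needed at the crest compared with a saturated carbocycle. The eclipsing forced on the segments C2-C4 and C7-C9 still seemed to carry the bulk of the cost, and the barrier was placed a little under that of cyclohexane. The acetyl group was pictured as staying conjugated with N1, its strain against C2 and C7 present in both forms and perhaps easing a little in the twisted one. C5 was taken to remain pseudo-equatorial at N8, with no nitrogen inversion needed and with the alkyne rod and the distant aryl oxazolidinone as spectators. The twist-boat was judged to keep some eclipsing yet to escape flagpole contacts by twisting, and the fewer axial hydrogens at its nitrogens promised a penalty below that of cyclohexane. The end point was therefore put well above the chair, with a reverse barrier of comparable size.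

The calculated path runs from minimum to minimum over a lone top. In the chair, C5 on N8 is equatorial. From the chair the ring passes to a twist-boat. The total pucker of the ring goes from 0.56 Å in the chair to 0.62 Å at the top and to 0.74 Å in the twist-boat. The sum of the three bond angles at N1 moves from about 360° through 360° at the top to about 360°. The departure from flat about C3-N1 measures about 5° at the top. Gas-phase electronic energy is meant, counted from the starting form. The motion requires a barrier of 7.7 kcal/mol. The path was traced from one initial conformer. For the barrier the forecast stood at 9.5 kcal/mol, 1.8 kcal/mol too high. The potential imitates ωB97M-V with def2-TZVPD. The second minimum sits 5.6 kcal/mol above the first. The forecast of 4.5 kcal/mol for the end minus the start was 1.1 kcal/mol too low. The profile also holds a barrier of 2.1 kcal/mol for the way back. At this level, that reverse barrier is lower than forecast. Other ways out of this chair, and the other chair, were not computed.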